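`Cl/[CH:5]=[CH:7]\[O:6][CH2:8][CH:3]=[CH2:2]`

Student: My paper quotes one barrier for this rearrangement; how much does that number depend on the level at which it is taken?

Start with the ring of atoms in which the bonds change: C5, C7, O6, C8, C3 and C2. In the reactant `Cl/[CH:5]=[CH:7]\[O:6][CH2:8][CH:3]=[CH2:2]` these six atoms make an open chain, with the chlorine on C5 at one end and the methylene carbon C2 at the other. On the way to `Cl[C@H:5]([CH2:2][CH:3]=[CH2:8])[CH:7]=[O:6]` the bond C5-C2 forms and the bond O6-C8 breaks. In the drawn structures C7-O6 rises to a double bond and C8-C3 rises to a double bond, while C5-C7 drops to a single bond and C3-C2 drops to a single bond. At the saddle point the reacting atoms form a ring of six atoms, and its shape is a boat.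

The saddle point and the minima on both sides were optimised at B3LYP-D3(BJ)/def2-SVP in the gas phase; every other level is a single point on those geometries. Before any energy, the convention: unless something else is named, an energy here is an electronic energy at B3LYP-D3(BJ)/def2-SVP in the gas phase, and a barrier is counted from the reactant at its lowest located minimum.

Now your question splits in two. What does going to each of the other levels do to the barrier? And how high is the barrier at each of them?

Take the shifts one level after another. Set against B3LYP-D3(BJ)/def2-SVP, B3LYP/6-31G(d)//B3LYP-D3(BJ)/def2-SVP raises the barrier, counted from the reactant at its lowest located minimum, by 2.8 kcal/mol, both in electronic energy in the gas phase. Set against B3LYP-D3(BJ)/def2-SVP, PBE0-D3(BJ)/def2-TZVP//B3LYP-D3(BJ)/def2-SVP raises the barrier, counted from the reactant at its lowest located minimum, by 3.1 kcal/mol, both in electronic energy in the gas phase. Next come the two levels that share a functional name. Set against B3LYP-D3(BJ)/def2-SVP, M06-2X/6-31G(d)//B3LYP-D3(BJ)/def2-SVP raises the barrier, counted from the reactant at its lowest located minimum, by 8.1 kcal/mol, both in electronic energy in the gas phase. Set against B3LYP-D3(BJ)/def2-SVP, M06-2X/6-311+G(d,p)//B3LYP-D3(BJ)/def2-SVP raises the barrier, counted from the reactant at its lowest located minimum, by 6.9 kcal/mol, both in electronic energy in the gas phase. One level remains. Set against B3LYP-D3(BJ)/def2-SVP, ωB97X-D/def2-TZVP//B3LYP-D3(BJ)/def2-SVP raises the barrier, counted from the reactant at its lowest located minimum, by 7.2 kcal/mol, both in electronic energy in the gas phase.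

With the shifts told, here are the barriers themselves. The starting value is a barrier in electronic energy above the reactant at its lowest located minimum at B3LYP-D3(BJ)/def2-SVP in the gas phase that comes to 28.8 kcal/mol. The same step has a barrier in electronic energy above the reactant at its lowest located minimum at B3LYP/6-31G(d)//B3LYP-D3(BJ)/def2-SVP in the gas phase that comes to 31.7 kcal/mol. Then there is a barrier in electronic energy above the reactant at its lowest located minimum at PBE0-D3(BJ)/def2-TZVP//B3LYP-D3(BJ)/def2-SVP in the gas phase that comes to 31.9 kcal/mol. After that the single points give a barrier in electronic energy above the reactant at its lowest located minimum at M06-2X/6-31G(d)//B3LYP-D3(BJ)/def2-SVP in the gas phase that comes to 37.0 kcal/mol. Beside it stands a barrier in electronic energy above the reactant at its lowest located minimum at M06-2X/6-311+G(d,p)//B3LYP-D3(BJ)/def2-SVP in the gas phase that comes to 35.7 kcal/mol. The list of barriers closes with a barrier in electronic energy above the reactant at its lowest located minimum at ωB97X-D/def2-TZVP//B3LYP-D3(BJ)/def2-SVP in the gas phase that comes to 36.0 kcal/mol.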